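What exactly changes, atom by atom, in this step: `CN1[CH2:9][C:6](Oc2ccccc2)=[C:8](C)[CH2:7]1>>Cn1[cH:9][c:6](Oc2ccccc2)[c:8](C)[cH:7]1.[H][H]`?

Let us read the two sides patiently, beginning at the reacting atoms of the reactant, `C[C:8]1=[C:6](Oc2ccccc2)[CH2:9]N(C)[CH2:7]1`. C9 and C7 are methylene carbons of a five-membered ring, and each is bonded to the ring nitrogen, which carries a methyl group. Next to C9 stands C6, which bears a phenoxy group, its oxygen linking C6 to a phenyl ring. Next to C7 stands C8, which bears a methyl group. C6 and C8 share the one double bond of the five-membered ring.

The step drawn here, read from left to right, is a loss of dihydrogen from a five-membered ring (a 1,4-elimination across the ring).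

Two molecules stand on the product side. One is the pyrrole `C[c:8]1[cH:7]n(C)[cH:9][c:6]1Oc1ccccc1`, in which C9 and C7 each hold one hydrogen. The other is dihydrogen, `[H][H]`. One bond is new: H9-H7 forms, joining a hydrogen from C9 to a hydrogen from C7. Two bonds are gone: H9-C9 breaks and C7-H7 breaks. Now draw the pyrrole ring with localised double bonds. In that drawing, C6-C8 drops to a single bond, C9-C6 rises to a double bond, and C8-C7 rises to a double bond.

All energies are electronic energies in the gas phase; one set of geometries, optimised at B3LYP-D3(BJ)/def2-SVP, serves both levels; a reaction energy is the difference between the separate, relaxed molecules of the two sides. This step's reaction energy reads 7.2 kcal/mol at B3LYP/def2-SVP and 8.7 kcal/mol at B3LYP-D3(BJ)/def2-SVP; the shift is +1.5 kcal/mol. Among the 210 steps counted for this class, the same change of level shifts the reaction energy by +1.7 kcal/mol in the median, by +1.4 kcal/mol to +2.1 kcal/mol in eight of ten; among those counted, this step lies inside that span. For a further step in this class, add 1.7 kcal/mol to the value at B3LYP/def2-SVP, and the result estimates its reaction energy at B3LYP-D3(BJ)/def2-SVP, usually to within 0.4 kcal/mol (how far the span above reaches from its median); that margin is on the change of level alone. Worked on this step, 7.2 kcal/mol plus 1.7 kcal/mol makes 8.9 kcal/mol, against 8.7 kcal/mol at B3LYP-D3(BJ)/def2-SVP, 0.2 kcal/mol away, inside the margin.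

How often such an estimate holds was counted on some computed cases of the class; for further cases it may hold less often.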